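Notes on one change, starting from the drawing. The ethyl member is `CC[N+:5](=[CH2:2])[O-:1].N#C/[CH:3]=[CH:7]/C#N>>CC[N:5]1[CH2:2][C@H:3](C#N)[C@@H:7](C#N)[O:1]1`. The allyl member swaps the group on N5 and starts from `C=CC[N+](=C)[O-]`, and the alkene `N#C/C=C/C#N` is the same in both.

What sits where: C2 is a methylene end, joined to N5 by a double bond. O1 carries the formal negative charge and N5 the formal positive one. C3 and C7 are the two alkene carbons, each with one hydrogen and one cyano group. C2-C3 forms and O1-C7 forms, so a ring of five atoms closes through N5. C2-N5 drops to a single bond and C3-C7 drops to a single bond.

The group that changes sits on N5, next to both C2 and O1, and N5 gains no new bond of its own. Ethyl and allyl both reach N5 through a methylene. The allyl chain ends in a carbon-carbon double bond, where the ethyl chain ends in a methyl group.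

The forecaster reasoned that the allyl double bond would withdraw slightly by induction through the nitrogen. It reasoned that the allyl partner would then be a marginally weaker donor. A weaker donor should have a slightly raised barrier against this electron-poor alkene. The forecaster expected the two barriers to be effectively the same with the ethyl member nominally lower.

Here the level is ωB97M-V/def2-TZVP//B3LYP-D3(BJ)/def2-SVP in the gas phase, energies are told in electronic energy and a barrier is measured from the separated molecules, save where something else is named. The blind forecast that the two barriers would come out about the same does not hold: the barrier in electronic energy above the separated molecules at ωB97M-V/def2-TZVP//B3LYP-D3(BJ)/def2-SVP in the gas phase for the allyl member, 3.1 kcal/mol, is lower than that for the ethyl member, 4.6 kcal/mol. The size of the gap: the blind forecast of 0.4 kcal/mol for the gap between the two barriers in electronic energy above the separated molecules at ωB97M-V/def2-TZVP//B3LYP-D3(BJ)/def2-SVP in the gas phase came out 1.1 kcal/mol too small. In the calculation, the barrier in electronic energy above the separated molecules at ωB97M-V/def2-TZVP//B3LYP-D3(BJ)/def2-SVP in the gas phase of the allyl member lies 1.5 kcal/mol below that of the ethyl member.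

Now the two transition states. Charges are IAO charges and bond orders are Wiberg bond orders in the IAO basis, at B3LYP-D3(BJ)/def2-SVP. In each member the reacting atoms form a ring of five atoms at the transition state. How far does the change at N5 reach into the bonding? The bonds to ask about are C2-C3 and O1-C7. C2 and O1 are the neighbours of N5, and C3 and C7 are their partners on the alkene. Side by side, the two members are about the same in the mean share of their change in bond order that the two forming bonds have made, the charge on C2, the charge on O1, the charge on C3, the charge on C7 and the synchronicity, all at the transition state. For the position on the path, the transition state is central in both members.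

The step ends in the closed rings `CCN1C[C@H](C#N)[C@@H](C#N)O1` and `C=CCN1C[C@@H](C#N)[C@H](C#N)O1`. For these two ends, the reaction energy in electronic energy between the separate, relaxed molecules of the two sides at ωB97M-V/def2-TZVP//B3LYP-D3(BJ)/def2-SVP in the gas phase for the ethyl member, -31.6 kcal/mol, and that for the allyl member, -32.5 kcal/mol, are about the same.

The functional used for the geometries has its own pair of barriers: the barrier in electronic energy above the separated molecules at B3LYP-D3(BJ)/def2-SVP in the gas phase for the ethyl member, 0.6 kcal/mol, is higher than that for the allyl member, -1.5 kcal/mol.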